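Two bonds have to break in `Brc1ccc(-c2cccc([C:7]3=[CH:6][C:2](=[O:9])[C:5](=[O:4])[O:1]3)c2)cc1>>Brc1ccc(-c2cccc([C:7]([CH:6]=[C:2]=[O:9])=[O:1])c2)cc1.[C-:5]#[O+:4]`: O1-C5 and C5-C2. Nothing is made between atoms that were apart, and every other change is one of order among bonds already present.

What is the ring that opens? The reactant holds a five-membered ring of O1, C5, C2, C6 and C7. C5 carries O4 as a carbonyl oxygen and is bonded to the ring oxygen O1, so C5 is the carbonyl carbon of a cyclic ester. Its neighbour C2 carries O9 as a ketone oxygen, so two carbonyl groups stand next to each other in the ring. C7 is joined to C6 by the ring's double bond; C6 bears the ring's one hydrogen, and C7 bears the aryl group, a phenyl ring with a bromophenyl group on it. No bond of that aryl group is among those that change.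

Which atom goes? C5 is the one atom common to both breaking bonds. Once both are broken, C5 has O4 as its sole partner and leaves the ring as carbon monoxide, `[C-:5]#[O+:4]`, and C5-O4 rises to a triple bond.

What remains of the ring? An open chain of O1, C7, C6, C2 and O9. O1 keeps C7 as its one partner, so O1-C7 rises to a double bond and C7 becomes a ketone carbon. C2 keeps C6 and O9, so C2-C6 rises to a double bond, while C6-C7 drops to a single bond. The chain of C6, C2 and O9 is a ketene, and the organic product is `[O:9]=[C:2]=[CH:6][C:7](=[O:1])c1cccc(-c2ccc(Br)cc2)c1`, a ketene with the aroyl group on C6.

Is the count of atoms complete? Every atom of the reactant ends in one of the two products: one molecule enters, two leave.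

How high is the barrier to this fragmentation? Each number in a solvent rests on single points at the gas-phase geometries, in electronic energy at B3LYP-D3(BJ)/def2-SVP, and is set against the gas phase; the barrier is counted from the minimum at the reactant end of the path; up to 0.5 kcal/mol counts as about the same. The calculation gives a barrier of 28.3 kcal/mol in the gas phase. For acetonitrile, the conductor-like model raises the barrier by 3.5 kcal/mol; SMD raises it by 4.7 kcal/mol. For toluene, the conductor-like model raises the barrier by 1.9 kcal/mol; SMD raises it by 3.0 kcal/mol. Of the two solvents in the conductor-like model, acetonitrile gives the higher barrier, by 1.6 kcal/mol.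

The charges are IAO charges. The labelled atoms are O1, C2, C5, C6 and C7 of the ring as drawn and the carbonyl oxygens O4 and O9; at them O1-C5 and C5-C2 break, O1-C7 and C2-C6 rise to double bonds, C5-O4 rises to a triple bond, and C6-C7 drops to a single bond. At the transition state the labelled atoms bear about as much charge, signs aside, as at the reactant end of the path. Of every 100 steps computed alike whose labelled atoms bear about as much charge, signs aside, at the transition state, acetonitrile in the conductor-like model lowers the barrier in 46, leaves it about the same in 36 and raises it in 18: this step is one of the 18 with the higher barrier; in SMD acetonitrile raises this step's barrier.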